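Six atoms make up the ring in which the bonds change, and the reaction as drawn names them: `C[C:4](=[CH2:5])[C:9](C)=[CH2:7].CC[C:8](C)=[S:6]>>CC[C@:8]1(C)[CH2:5][C:4](C)=[C:9](C)[CH2:7][S:6]1`. As drawn, from left to right, this step is a hetero-Diels-Alder reaction of a diene with a thiocarbonyl compound. Before any claim about energy, what can be read off the drawing? C5 and C7 are the methylene ends of the diene, while C4 and C9 each carry a methyl group. C8 bears an ethyl and a methyl group and is double-bonded to S6. Two bonds form, C5-C8 and C7-S6. C4-C9 rises to a double bond, C5-C4 and C9-C7 drop to single bonds, and C8-S6 drops to a single bond. The transition state is exo, with the ethyl group as its reference group.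

What has to be known now? How high is the barrier of this step, and what exactly does that word refer to, when one saddle point can be quoted in several kinds of energy? And where does the step lead?

A barrier quoted alone leaves a question open: a barrier in what? The terms come first: energies are given in electronic energy at ωB97M-V/def2-TZVP//B3LYP-D3(BJ)/def2-SVP in the gas phase and a barrier is counted from the separated molecules, unless something else is named. On those terms the calculation gives a 13.7 kcal/mol barrier at ωB97M-V/def2-TZVP//B3LYP-D3(BJ)/def2-SVP in the gas phase, in electronic energy, above the separated molecules.

Is the bare electronic energy the number to quote? Add the zero-point energy, and the saddle point stands at a 14.8 kcal/mol barrier at ωB97M-V/def2-TZVP//B3LYP-D3(BJ)/def2-SVP in the gas phase, in electronic energy with zero-point energy, above the separated molecules. At B3LYP-D3(BJ)/def2-SVP in the gas phase, electronic energy with zero-point energy in place of electronic energy raises the barrier, counted from the separated molecules, by 1.1 kcal/mol. What happens on the step to enthalpy? Here the value is a 14.3 kcal/mol barrier at ωB97M-V/def2-TZVP//B3LYP-D3(BJ)/def2-SVP in the gas phase, in enthalpy, above the separated molecules. At B3LYP-D3(BJ)/def2-SVP in the gas phase, enthalpy in place of electronic energy moves the barrier, counted from the separated molecules, by 0.6 kcal/mol: the two values count as about the same.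

The next quantity needs a definition before it earns any trust. The free energy of activation is the enthalpy of activation minus the temperature times the entropy of activation, taken between the reactants in their standard state and the saddle point. With harmonic vibrations throughout, the computed value is a 27.9 kcal/mol barrier at ωB97M-V/def2-TZVP//B3LYP-D3(BJ)/def2-SVP in the gas phase, in free energy (harmonic, 1 atm), above the separated molecules. At B3LYP-D3(BJ)/def2-SVP in the gas phase, free energy (harmonic, 1 atm) in place of electronic energy raises the barrier, counted from the separated molecules, by 14.2 kcal/mol.

Does that value depend on how the low modes are handled? Their treatment after Grimme brings a 28.1 kcal/mol barrier at ωB97M-V/def2-TZVP//B3LYP-D3(BJ)/def2-SVP in the gas phase, in free energy (low modes after Grimme, 1 atm), above the separated molecules. And what of the standard state? Beside those two values stand a 26.0 kcal/mol barrier at ωB97M-V/def2-TZVP//B3LYP-D3(BJ)/def2-SVP in the gas phase, in free energy (harmonic, 1 M), above the separated molecules and a 26.2 kcal/mol barrier at ωB97M-V/def2-TZVP//B3LYP-D3(BJ)/def2-SVP in the gas phase, in free energy (low modes after Grimme, 1 M), above the separated molecules.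

One question remains: where does the path end? The step has a reaction energy of -33.1 kcal/mol at B3LYP-D3(BJ)/def2-SVP in the gas phase, in electronic energy, between the minima at the two ends of the path. The ring closure has a reaction energy of -35.3 kcal/mol at ωB97M-V/def2-TZVP//B3LYP-D3(BJ)/def2-SVP in the gas phase, in electronic energy, between the minima at the two ends of the path.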